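`N#CC[C:8]#[N+:9][S-:5].C[C:4]1=[CH:1]CCC1=O`

I read this the way I read any scheme, starting with what hangs on each reacting atom. On one partner, C8 carries a methylene group with a cyano group on it and is triple-bonded to N9, which bears the formal plus charge, while S5 at the end of the chain bears the formal minus charge. The other partner is a ring ketone. Its C4 carries a methyl group and sits next to the carbonyl carbon, and its C1 is the alkene carbon with one hydrogen, next to a ring methylene group.

The step as drawn is `N#CC[C:8]#[N+:9][S-:5].C[C:4]1=[CH:1]CCC1=O>>C[C@:4]12C(=O)CC[C@H:1]1[C:8](CC#N)=[N:9][S:5]2`.

As drawn, from left to right, this step is a 1,3-dipolar cycloaddition of a nitrile sulfide to an alkene.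

Two bonds form, C8-C1 and S5-C4. C1-C4 drops to a single bond, and C8-N9 goes from triple to double as drawn. C4 keeps its methyl group and C8 keeps its methylene group with the cyano group, so both substituents end up on the second ring that closes here.

How high is the climb to the saddle point? And when somebody quotes the barrier of this one saddle point, which number is meant?

Unless something else is named, an energy here is an electronic energy at ωB97M-V/def2-TZVP on geometries from B3LYP-D3(BJ)/def2-SVP in the gas phase, and a barrier is counted from the separated molecules.

The saddle point carries a 7.4 kcal/mol barrier in electronic energy above the separated molecules at ωB97M-V/def2-TZVP//B3LYP-D3(BJ)/def2-SVP in the gas phase. The figure a reader meets depends on the kind of energy quoted, so I go through the kinds one at a time, starting from that bare electronic energy.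

What becomes of the figure once the zero-point term comes in? The step then has an 8.2 kcal/mol barrier in electronic energy with zero-point energy above the separated molecules at ωB97M-V/def2-TZVP//B3LYP-D3(BJ)/def2-SVP in the gas phase. Going from electronic energy to electronic energy with zero-point energy at B3LYP-D3(BJ)/def2-SVP in the gas phase moves the barrier, counted from the separated molecules, by 0.8 kcal/mol, which counts as about the same.

And in enthalpy? The calculation places a 7.8 kcal/mol barrier in enthalpy above the separated molecules at ωB97M-V/def2-TZVP//B3LYP-D3(BJ)/def2-SVP in the gas phase on the same saddle point. Going from electronic energy to enthalpy at B3LYP-D3(BJ)/def2-SVP in the gas phase moves the barrier, counted from the separated molecules, by 0.4 kcal/mol, which counts as about the same.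

Free energy is the next stop, and here the step has a 21.2 kcal/mol barrier in free energy (harmonic, 1 atm) above the separated molecules at ωB97M-V/def2-TZVP//B3LYP-D3(BJ)/def2-SVP in the gas phase. Going from electronic energy to free energy (harmonic, 1 atm) at B3LYP-D3(BJ)/def2-SVP in the gas phase raises the barrier, counted from the separated molecules, by 13.8 kcal/mol. Treating the low modes after Grimme gives a 21.8 kcal/mol barrier in free energy (low modes after Grimme, 1 atm) above the separated molecules at ωB97M-V/def2-TZVP//B3LYP-D3(BJ)/def2-SVP in the gas phase.

One choice remains. The standard state is the reference at which every species is counted: a fixed pressure for a gas, a fixed concentration for dissolved molecules. On the concentration footing, the harmonic free energy comes to a 19.3 kcal/mol barrier in free energy (harmonic, 1 M) above the separated molecules at ωB97M-V/def2-TZVP//B3LYP-D3(BJ)/def2-SVP in the gas phase. With the low modes after Grimme, the same footing comes to a 19.9 kcal/mol barrier in free energy (low modes after Grimme, 1 M) above the separated molecules at ωB97M-V/def2-TZVP//B3LYP-D3(BJ)/def2-SVP in the gas phase.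

Where does the step lead, once the second ring has closed?

The step has a -37.4 kcal/mol reaction energy in electronic energy between the minima at the two ends of the path at B3LYP-D3(BJ)/def2-SVP in the gas phase.

The calculation gives a -47.0 kcal/mol reaction energy in electronic energy between the minima at the two ends of the path at ωB97M-V/def2-TZVP//B3LYP-D3(BJ)/def2-SVP in the gas phase.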